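`Fc1c(F)c(F)c([N:7]=[N+:9]=[N-:1])c(F)c1F.COC(=O)[CH:6]=[CH2:4]`

Both reactions share one alkene, `[CH2:4]=[CH:6]C(=O)OC`, and one reacting unit on the other partner, the azide chain N7, N9, N1. In each reaction two bonds form, N7-C4 and N1-C6, and a five-membered ring closes with the ester group on C6. For the pentafluorophenyl member the reaction as drawn is `Fc1c(F)c(F)c([N:7]=[N+:9]=[N-:1])c(F)c1F.COC(=O)[CH:6]=[CH2:4]>>COC(=O)[C@H:6]1[N:1]=[N:9][N:7](c2c(F)c(F)c(F)c(F)c2F)[CH2:4]1`.

What is changed? The group on N7: pentafluorophenyl in `[N-:1]=[N+:9]=[N:7]c1c(F)c(F)c(F)c(F)c1F`, 3-chlorophenyl in `[N-:1]=[N+:9]=[N:7]c1cccc(Cl)c1`. N7 is an end of the new bond N7-C4, so the change sits directly on a reacting atom. What does this do to the barrier, to each new bond and to the end of the step?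

How high is the barrier in each member? Energies are given in electronic energy at ωB97M-V/def2-TZVP//B3LYP-D3(BJ)/def2-SVP in the gas phase and a barrier is counted from the separated molecules, unless something else is named. In the calculation, going from the pentafluorophenyl member to the 3-chlorophenyl member raises the barrier in electronic energy above the separated molecules at ωB97M-V/def2-TZVP//B3LYP-D3(BJ)/def2-SVP in the gas phase by 1.5 kcal/mol, from 14.7 kcal/mol to 16.2 kcal/mol.

What do the new bonds look like at each saddle point? The bond to ask about next is N7-C4, on the atom that carries the varied group, and beside it stands N1-C6 at the far end of the azide chain. N7-C4 at the transition state of the pentafluorophenyl member, 2.07 Å, is shorter than N1-C6, 2.20 Å. N7-C4 at the transition state of the 3-chlorophenyl member, 2.06 Å, is shorter than N1-C6, 2.21 Å.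

How far have the two bonds come? Charges are IAO charges and bond orders are Wiberg bond orders in the IAO basis, at B3LYP-D3(BJ)/def2-SVP. The optimised structure of the fluorinated member answers for its own pair of bonds: N7-C4 and N1-C6 are about equally far along at the transition state of the pentafluorophenyl member.

Where on the path does the saddle point stand? Computed for this pair, the transition state is early in both members.

And the reacting atoms, side by side? The two members are about the same in the N7-C4 distance, the N1-C6 distance, the charge on N7, the charge on N1, the charge on C4 and the charge on C6, all at the transition state.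

Where does the step end, once the ring has closed? The calculation gives a reaction energy for the pentafluorophenyl member of -27.7 kcal/mol in electronic energy between the separate, relaxed molecules of the two sides at ωB97M-V/def2-TZVP//B3LYP-D3(BJ)/def2-SVP in the gas phase. Beside it stands a reaction energy for the 3-chlorophenyl member of -28.7 kcal/mol in electronic energy between the separate, relaxed molecules of the two sides at ωB97M-V/def2-TZVP//B3LYP-D3(BJ)/def2-SVP in the gas phase.

And the barriers from the method that produced the optimised structures? The barrier in electronic energy above the separated molecules at B3LYP-D3(BJ)/def2-SVP in the gas phase for the 3-chlorophenyl member, 10.6 kcal/mol, is higher than that for the pentafluorophenyl member, 9.2 kcal/mol.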